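Reacting carbons first, in `[N-:4]=[N+:1]=[O:5].COC(=O)[C:9](OC(C)=O)=[CH2:7]>>COC(=O)[C@:9]1(OC(C)=O)[O:5][N:1]=[N:4][CH2:7]1`: C9 carries an acetate oxygen and a methyl ester group, and C7 is a bare methylene end. As drawn, from left to right, this step is a 1,3-dipolar cycloaddition of nitrous oxide to an alkene.

On the left stand two molecules. Nitrous oxide is a chain of three atoms, N4, N1 and O5, drawn with two double bonds, a formal negative charge on N4 and a formal positive charge on N1. The other molecule is the alkene, a methyl acrylate bearing that acetate on the carbon next to the ester, with its double bond between C9 and C7. On the right stands one molecule, a five-membered ring built from O5, N1, N4, C7 and C9. Two bonds form. O5-C9 is a new bond from the oxygen end of the chain to the substituted carbon; N4-C7 is a new bond from the nitrogen end to the methylene carbon. O5-N1 drops to a single bond, and C9-C7 drops to a single bond. The product is drawn with N1 and N4 neutral, and the two formal charges of the chain are gone. C9 is a stereocentre in the product, with O5, C7, the acetate oxygen and the ester carbon on it, and the drawing gives one configuration. At the transition state the carbonyl group of the ester on C9 is s-cis.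

The class is one in which two molecules become one; geometries, harmonic frequencies and energies are all computed at B3LYP-D3(BJ)/def2-SVP in the gas phase; a reaction energy here is the product side's energy less the reactant side's, taken between the separate, relaxed molecules of the two sides. The electronic reaction energy of this step, -9.3 kcal/mol, becomes -6.8 kcal/mol with zero-point energy: the correction amounts to +2.5 kcal/mol. Every vibration keeps some energy even at absolute zero, its zero-point energy; two molecules end as one, so free motion has turned into further vibrations, and the product side holds more zero-point energy. Taking every class together, over 22,029 computed steps in which two molecules become one, none larger than 28 non-hydrogen atoms, around a median of +4.5 kcal/mol, four in five of the corrections lie from +3.4 kcal/mol to +5.6 kcal/mol; without a class to go by, the estimate is the electronic reaction energy plus 4.5 kcal/mol, give or take 1.1 kcal/mol. That margin comes from the classes counted, most of them cycloadditions, and holds less often outside them. Set apart as this class, 152 counted steps show a median correction of +3.0 kcal/mol, with +2.5 kcal/mol to +3.4 kcal/mol for four in five; the step told here stands at the lower end of that range. With the class known, add 3.0 kcal/mol to a further step's electronic reaction energy to get the one with zero-point energy, with a margin of 0.5 kcal/mol, as far as that range reaches from the median; neither margin says how accurate a reaction energy is at this level: each measures the spread of the correction. Worked on this step, the rule by the count of molecules gives -4.8 kcal/mol; computed: -6.8 kcal/mol; 2.0 kcal/mol apart, outside the count's margin of 1.1 kcal/mol. The class's rule on this step: -9.3 kcal/mol plus 3.0 kcal/mol gives -6.3 kcal/mol, 0.5 kcal/mol from the computed -6.8 kcal/mol, inside the class's margin of 0.5 kcal/mol; on this step the class's rule is the closer of the two.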